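`CS/[CH:1]=[CH:9]/[CH:6]=[CH2:7].O=C/[CH:8]=[CH:2]/C(F)(F)F`

Six carbon atoms, C1, C9, C6, C7, C2 and C8, make up the ring of reacting atoms at the saddle point of this cycloaddition. Four of them belong to the diene `[CH2:7]=[CH:6]/[CH:9]=[CH:1]/SC`, which bears a methylthio group on C1 and ends in the methylene carbon C7. The other two belong to `O=C/[CH:8]=[CH:2]/C(F)(F)F`, where C8 carries the aldehyde group and C2 the trifluoromethyl group. With labels the step is `CS/[CH:1]=[CH:9]/[CH:6]=[CH2:7].O=C/[CH:8]=[CH:2]/C(F)(F)F>>CS[C@@H:1]1[CH:9]=[CH:6][CH2:7][C@@H:2](C(F)(F)F)[C@@H:8]1C=O`. Two bonds form: C7-C2 is a new bond, and C1-C8 is a new bond as well. Inside the diene, C7-C6 drops to a single bond, C9-C1 drops to a single bond, and C6-C9 rises to a double bond. In the other partner, C2-C8 drops to a single bond. The product `CS[C@@H:1]1[CH:9]=[CH:6][CH2:7][C@@H:2](C(F)(F)F)[C@@H:8]1C=O` is a cyclohexene with three stereocentres, at C1, C8 and C2. The saddle point has the diene s-cis and is the endo one.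

The saddle point and the minima on both sides were optimised at B3LYP-D3(BJ)/def2-SVP in the gas phase; the two further levels are single points on these structures. How high is the barrier, and by how much does its value differ when another level evaluates the same structures? As a convention, energies are given in electronic energy at B3LYP-D3(BJ)/def2-SVP in the gas phase, unless something else is named, and a barrier is counted from the separated molecules.

The shifts come before the barriers themselves. For the single points with the triple-zeta Pople basis, in electronic energy in the gas phase, the change from B3LYP-D3(BJ)/def2-SVP to M06-2X/6-311+G(d,p)//B3LYP-D3(BJ)/def2-SVP raises the barrier, counted from the separated molecules, by 4.5 kcal/mol. For the remaining level, in electronic energy in the gas phase, the change from B3LYP-D3(BJ)/def2-SVP to ωB97M-V/def2-TZVP//B3LYP-D3(BJ)/def2-SVP raises the barrier, counted from the separated molecules, by 8.4 kcal/mol.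

Now the barriers, in the same order of levels: the barrier in electronic energy above the separated molecules in the gas phase, always with the saddle point and the minima on both sides as optimised at B3LYP-D3(BJ)/def2-SVP, comes to 1.4 kcal/mol at B3LYP-D3(BJ)/def2-SVP, 5.9 kcal/mol at M06-2X/6-311+G(d,p) and 9.8 kcal/mol at ωB97M-V/def2-TZVP.

What does the step release once both new bonds are closed? On the optimised structures themselves the calculation finds a reaction energy of -45.5 kcal/mol in electronic energy between the separate, relaxed molecules of the two sides at B3LYP-D3(BJ)/def2-SVP in the gas phase. The next level yields a reaction energy of -48.0 kcal/mol in electronic energy between the separate, relaxed molecules of the two sides at M06-2X/6-311+G(d,p)//B3LYP-D3(BJ)/def2-SVP in the gas phase. The last single points give a reaction energy of -46.3 kcal/mol in electronic energy between the separate, relaxed molecules of the two sides at ωB97M-V/def2-TZVP//B3LYP-D3(BJ)/def2-SVP in the gas phase.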